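Bonds to make and unmake in `C[CH:2]=[C:8]=O.CC(C)[CH:5]=[C:6]=O>>CC(C)[C@@H:5]1[C:8](=O)[C@@H:2](C)[C:6]1=O`: C2-C6 and C8-C5 are new, while C2-C8 and C5-C6 are double bonds on the left and single bonds on the right. As drawn, from left to right, this step is a [2+2] cycloaddition of two ketenes to a cyclobutane-1,3-dione.

The left side has two separate molecules. `C[CH:2]=[C:8]=O` is the ketene with the methyl group: C2 carries that methyl group and one hydrogen, and C8, its double-bond partner, has a double bond to oxygen as well. `CC(C)[CH:5]=[C:6]=O` is the ketene with the isopropyl group: C5 carries that group and one hydrogen, and C6, joined to C5 by a double bond, has the double bond to oxygen. The right side is one molecule, `CC(C)[C@@H:5]1[C:8](=O)[C@@H:2](C)[C:6]1=O`, with a four-membered carbon ring. The ring sequence is C5, C8, C2, C6, so each new bond joins a carbon bearing oxygen to a carbon bearing hydrogen from the other ketene. C8 and C6 are ketone carbons, each with two ring bonds and one double bond to oxygen, and they have no bond to each other. C2 and C5 are stereocentres in the product, with the configuration given in the drawing.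

Both levels are run on one set of geometries, from B3LYP-D3(BJ)/def2-SVP; all energies are electronic energies in the gas phase; each reaction energy is taken between the separate, relaxed molecules of the two sides. This step's reaction energy is -31.0 kcal/mol at B3LYP-D3(BJ)/def2-SVP and -23.4 kcal/mol at B3LYP-D3(BJ)/def2-TZVP; that is a shift of +7.6 kcal/mol. Within the class, over 52 counted steps, the median shift is +6.9 kcal/mol, with eight of ten between +6.0 kcal/mol and +8.0 kcal/mol; this step is not among those counted; it lies inside that span. For a further step in this class, add 6.9 kcal/mol to its reaction energy at B3LYP-D3(BJ)/def2-SVP to estimate the one at B3LYP-D3(BJ)/def2-TZVP, usually to within 1.1 kcal/mol, as far as that span reaches from the median; the margin is on the shift between the two levels alone, not on how accurate either level is. For this step the rule yields -31.0 kcal/mol plus 6.9 kcal/mol, that is -24.1 kcal/mol; at B3LYP-D3(BJ)/def2-TZVP the calculation gives -23.4 kcal/mol; the difference, 0.7 kcal/mol, is inside the margin.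

How often such an estimate holds was counted on some computed cases of the class; for further cases it may hold less often.

B3LYP-D3(BJ)/def2-TZVP puts this step's reaction energy too high: on the same geometries ωB97M-V/def2-TZVP gives -29.8 kcal/mol.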